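What can a reader take from structures alone? The forecaster could see the two molecules, the bonds that change, the level and the medium. It could see no number of the calculation, neither a distance nor an energy.

The step as drawn is `[CH2:1]=[S+:6][O-:7].FC(F)(F)c1ccc([C:2]#[CH:8])cc1>>FC(F)(F)c1ccc([C:2]2=[CH:8][O:7][S:6][CH2:1]2)cc1`. As drawn, from left to right, this step is a 1,3-dipolar cycloaddition of a sulfine (a thiocarbonyl oxide) to an alkyne. Partner A is `[CH2:1]=[S+:6][O-:7]`, which bears C1, S6 and O7, and partner B is `[CH:8]#[C:2]c1ccc(C(F)(F)F)cc1`, which bears C2 and C8.

The drawing settles the connections. C1 and C2 must be joined, and so must O7 and C8. The product ring holds C1, C2, C8, O7 and S6, five atoms in all. The aryl ring with its trifluoromethyl group stands on C2, and C8 carries a hydrogen. The drawing leaves three questions open: how close the reacting atoms come at the saddle point, where that point lies along the path, and how high the barrier is.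

The forecaster reasoned that the oxygen end of partner A would be the nucleophilic end. It reasoned that the sulfine carbon would be the electrophilic end. The trifluoromethyl group should lower the empty orbital of partner B and should place its largest coefficient on C8. Attack at C8 would then put negative character on C2, where the electron-poor ring could absorb it. The forecaster concluded that O7-C8 would be the shorter contact and that C1-C2 would be the longer one. On the height, the forecaster thought that the triple bond would be stiff and reluctant to bend. It expected some help from the trifluoromethyl group and the compact sulfine, and it expected a price for organizing the two partners. The forecaster pictured a saddle point at a central position along the path.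

Now to the calculation, and to geometry before energy. At the saddle point the reacting atoms form a ring of five atoms. The path has a single stage.

How close do C1 and C2 stand there? The optimised structure has a C1-C2 distance of 2.32 Å at the transition state. The forecast of 2.35 Å for C1-C2 came out 0.03 Å too long, which counts as a hit. The same pair ends at a C1-C2 distance of 1.52 Å at the product end of the path.

And O7 and C8? Here the saddle point has an O7-C8 distance of 2.02 Å at the transition state. The forecast of 2.02 Å for O7-C8 came out exactly right, which counts as a hit. At the close of the path this pair stands at an O7-C8 distance of 1.34 Å at the product end of the path.

A distance alone leaves open how much bonding has happened, and that has to be asked next. By bond order is meant the Wiberg bond order in the IAO basis, by charge the IAO charge, at B3LYP-D3(BJ)/def2-SVP. The two new contacts carry a C1-C2 bond order of 0.30 at the transition state and an O7-C8 bond order of 0.37. The bonds already present show a C1-S6 bond order of 1.42, a C2-C8 bond order of 2.43 and an S6-O7 bond order of 1.14. On average the two forming bonds stand at 30% of their change in bond order. The calculation assigns a synchronicity of 0.97 at the transition state. The blind forecast that the transition state would be central does not hold: the saddle point is early.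

What does reaching this structure cost? Energies are given in free energy (harmonic, 1 atm) at ωB97M-V/def2-TZVP//B3LYP-D3(BJ)/def2-SVP in the gas phase, unless something else is named, and a barrier is counted from the complex of the two partners. The bill opens with 12.1 kcal/mol of electronic energy to distort partner A into its transition-state shape at B3LYP-D3(BJ)/def2-SVP in the gas phase. Next comes 10.0 kcal/mol of electronic energy to distort partner B into its transition-state shape at B3LYP-D3(BJ)/def2-SVP in the gas phase. Against that bill stands an electronic interaction energy of -9.0 kcal/mol between the two distorted partners at the transition state at B3LYP-D3(BJ)/def2-SVP in the gas phase.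

Which pair of frontier orbitals stands closer? The gap from the HOMO of partner A to the LUMO of partner B at B3LYP-D3(BJ)/def2-SVP, 5.5 eV, is larger than the gap from the HOMO of partner B to the LUMO of partner A at B3LYP-D3(BJ)/def2-SVP, 4.7 eV.

What separates the two ends of the path? The calculation puts it at a reaction energy of -39.3 kcal/mol in free energy (harmonic, 1 atm) between the minima at the two ends of the path at ωB97M-V/def2-TZVP//B3LYP-D3(BJ)/def2-SVP in the gas phase.

The height remains. How much does the free-energy figure depend on the method? Keeping the structures of the saddle point and of the minima on both sides as B3LYP-D3(BJ)/def2-SVP gave them, the barrier in free energy (harmonic, 1 atm) above the complex of the two partners in the gas phase is 24.6 kcal/mol at B3LYP-D3(BJ)/def2-SVP, 26.2 kcal/mol at M06-2X/6-31G(d), 31.7 kcal/mol at M06-2X/def2-TZVP, 29.2 kcal/mol at ωB97X-D/6-311+G(d,p) and 31.9 kcal/mol at ωB97M-V/def2-TZVP. The blind forecast of 23.0 kcal/mol for the barrier in free energy (harmonic, 1 atm) above the complex of the two partners at ωB97M-V/def2-TZVP//B3LYP-D3(BJ)/def2-SVP in the gas phase came out 8.9 kcal/mol too low.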